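`Fc1c(F)c(F)c([C@@H:8]2[CH:3]=[C:7](C(F)(F)F)[O:1]2)c(F)c1F`

I start with the drawing. The ring holds four atoms: O1, C7, C3 and C8. C8 carries one hydrogen and the pentafluorophenyl ring. C7 carries the trifluoromethyl group. C3 sits between them with its own hydrogen, and a double bond joins it to C7. O1 bridges C7 and C8.

The reaction I have to reason through is `Fc1c(F)c(F)c([C@@H:8]2[CH:3]=[C:7](C(F)(F)F)[O:1]2)c(F)c1F>>Fc1c(F)c(F)c(/[CH:8]=[CH:3]/[C:7](C(F)(F)F)=[O:1])c(F)c1F`.

The step drawn here, read from left to right, is a four-electron ring opening of a 2H-oxete.

Now I read across the arrow. O1-C8 breaks, and that opens the ring. O1-C7 rises to a double bond, which makes O1 a carbonyl oxygen on C7. C7-C3 drops to a single bond. C3-C8 rises to a double bond. The pentafluorophenyl ring stays on C8, and the trifluoromethyl group stays on C7. That is the whole change in the drawing, and I commit to it.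

Next I need energies, so I fix the ground rules. Here the level is B3LYP-D3(BJ)/def2-SVP in the gas phase, energies are told in electronic energy and a barrier is measured from the minimum at the reactant end of the path, save where something else is named. The saddle point and the minima on both sides were optimised at B3LYP-D3(BJ)/def2-SVP. Every other level is a single point on those geometries.

Two questions are open. What does each single point do to the barrier? How high is the barrier at each level?

I take the shifts now, beginning with the two single points that share a basis set. Set against B3LYP-D3(BJ)/def2-SVP, B3LYP/6-31G(d)//B3LYP-D3(BJ)/def2-SVP moves the barrier, counted from the minimum at the reactant end of the path, by 0.9 kcal/mol: the two values count as about the same; both barriers are in electronic energy in the gas phase. I note that and move to its partner. Set against B3LYP-D3(BJ)/def2-SVP, B3LYP-D3(BJ)/6-31G(d)//B3LYP-D3(BJ)/def2-SVP moves the barrier, counted from the minimum at the reactant end of the path, by 0.9 kcal/mol: the two values count as about the same; both barriers are in electronic energy in the gas phase.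

Two single points remain, and they share another basis set. Set against B3LYP-D3(BJ)/def2-SVP, M06-2X/6-311+G(d,p)//B3LYP-D3(BJ)/def2-SVP raises the barrier, counted from the minimum at the reactant end of the path, by 6.6 kcal/mol; both barriers are in electronic energy in the gas phase. One more to go. Set against B3LYP-D3(BJ)/def2-SVP, ωB97X-D/6-311+G(d,p)//B3LYP-D3(BJ)/def2-SVP raises the barrier, counted from the minimum at the reactant end of the path, by 3.8 kcal/mol; both barriers are in electronic energy in the gas phase.

Now I turn to the heights themselves, in the same order, with the geometry's own level in front. The barrier in electronic energy above the minimum at the reactant end of the path in the gas phase, always with the saddle point and the minima on both sides as optimised at B3LYP-D3(BJ)/def2-SVP, comes to 17.2 kcal/mol at B3LYP-D3(BJ)/def2-SVP, 16.3 kcal/mol at B3LYP/6-31G(d), 16.3 kcal/mol at B3LYP-D3(BJ)/6-31G(d), 23.8 kcal/mol at M06-2X/6-311+G(d,p) and 21.0 kcal/mol at ωB97X-D/6-311+G(d,p).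

One question is left: what energy separates the two ends of the path?

I begin with a reaction energy of -33.6 kcal/mol between the minima at the two ends of the path, in electronic energy at B3LYP-D3(BJ)/def2-SVP in the gas phase. Next comes a reaction energy of -33.6 kcal/mol between the minima at the two ends of the path, in electronic energy at B3LYP/6-31G(d)//B3LYP-D3(BJ)/def2-SVP in the gas phase. Its partner brings a reaction energy of -33.7 kcal/mol between the minima at the two ends of the path, in electronic energy at B3LYP-D3(BJ)/6-31G(d)//B3LYP-D3(BJ)/def2-SVP in the gas phase. I then write down a reaction energy of -28.9 kcal/mol between the minima at the two ends of the path, in electronic energy at M06-2X/6-311+G(d,p)//B3LYP-D3(BJ)/def2-SVP in the gas phase. I close the list with a reaction energy of -29.3 kcal/mol between the minima at the two ends of the path, in electronic energy at ωB97X-D/6-311+G(d,p)//B3LYP-D3(BJ)/def2-SVP in the gas phase.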